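Note to self, reading this off the drawing: `CO/[C:5]([CH:9]=[CH2:3])=[CH:4]\COC/[CH:8]=[CH:2]/C(F)(F)F>>CO[C:5]1=[CH:9][CH2:3][C@H:2](C(F)(F)F)[C@H:8]2COC[C@H:4]12`. As drawn, C5 carries a methoxy group, C2 carries a trifluoromethyl group, and C4 and C8 each carry a methylene, with the two methylenes joined through one ether oxygen.

The step drawn here, read from left to right, is an intramolecular Diels-Alder reaction.

The reactant is one open-chain molecule. Its diene runs along C3, C9, C5 and C4, with C3 as a methylene end and a single hydrogen on each of C9 and C4. The other reacting unit is the double bond between C2 and C8, and each of these two carbons has one hydrogen.

The product is one bicyclic molecule. C3-C2 forms and C4-C8 forms, and these are the two new bonds. C3-C9 drops to a single bond, C5-C4 drops to a single bond, and C2-C8 drops to a single bond, while C9-C5 rises to a double bond. No bond breaks outright, and no atom leaves either carbon skeleton. The new six-membered carbocycle reads C5, C9, C3, C2, C8, C4. The ether link and the new bond between C4 and C8 close a five-membered ring holding the oxygen, and the two rings share that bond. In the product C5 is the methoxy-bearing carbon of an enol ether, and C3 is a ring methylene. C2, C8 and C4 each have one hydrogen and are stereocentres, with a configuration drawn at each.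

The energies are electronic, in the gas phase; both levels are run on one set of geometries, from B3LYP-D3(BJ)/def2-SVP; a reaction energy is the difference between the reactant and the product, each at its lowest located minimum. At B3LYP/def2-SVP this step's reaction energy is -35.2 kcal/mol; at B3LYP-D3(BJ)/def2-SVP it is -40.2 kcal/mol; that is a shift of -5.0 kcal/mol. Among the 360 steps counted for this class, the median shift is -5.7 kcal/mol and eight of ten fall between -7.7 kcal/mol and -2.5 kcal/mol; this step, one of those counted, lies inside that span. Given a further step of the class, the reaction energy at B3LYP-D3(BJ)/def2-SVP is estimated as the one at B3LYP/def2-SVP less 5.7 kcal/mol, usually to within 3.2 kcal/mol (how far the span above reaches from its median); it is the shift's spread that the margin measures: how near either level comes to the true value is another matter. For this step the rule yields -35.2 kcal/mol less 5.7 kcal/mol, that is -40.9 kcal/mol; the value computed at B3LYP-D3(BJ)/def2-SVP is -40.2 kcal/mol; 0.7 kcal/mol apart, inside the margin.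

How often such an estimate holds was counted on some computed cases of the class; for further cases it may hold less often.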